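The bonds to be made and broken stand on the labelled atoms of this reaction: `CO[B:2](OC)[CH2:6]/[CH:7]=[CH:3]/Cl.FC(F)C[CH:5]=[O:1]>>CO[B:2](OC)[O:1][C@@H:5](CC(F)F)[C@@H:3](Cl)[CH:7]=[CH2:6]`. As drawn, from left to right, this step is an allylboration of an aldehyde. Two bonds form, C3-C5 and B2-O1, and one breaks, C6-B2. The boron compound has a three-coordinate centre: B2 carries two methoxy groups and the methylene carbon C6. From C6 the chain runs to C7, and C7 is doubly bonded to C3, the end of the chain, which bears a chlorine atom and one hydrogen. The double bond is drawn trans, with the chlorine and C6 on opposite sides. The other molecule is a three-carbon aldehyde: its carbonyl carbon C5 bears one hydrogen and is doubly bonded to O1, and its remaining substituent is a methylene group that carries a difluoromethyl group. The new bond C3-C5 links the chlorine-bearing end of the chain to the carbonyl carbon, and the new bond B2-O1 links the carbonyl oxygen to boron. C3-C7 drops to a single bond, C7-C6 rises to a double bond, and O1-C5 drops to a single bond. At the saddle point the reacting atoms form a ring of six atoms, a chair: B2, O1, C5, C3, C7 and C6. In the product boron bears three oxygen atoms, O1 and those of the two methoxy groups. C6 is now the methylene end of a vinyl group on C3, which also bears the chlorine and one hydrogen; C3 and C5 are stereocentres, each drawn with a defined configuration. Counted from the complex of the two partners: electronic energies, gas phase, geometries from B3LYP-D3(BJ)/def2-SVP throughout. The two molecules first bind to a complex that lies 13.1 kcal/mol below them at B3LYP-D3(BJ)/def2-SVP; from the separated molecules the saddle point stands at 0.1 kcal/mol: the barriers here count from the complex, where the climb starts. One caution: in a basis of this size each partner borrows the other's basis functions once the two are close, which lowers the complex and the transition state by a few kcal/mol against the separated molecules (basis-set superposition). At B3LYP-D3(BJ)/def2-SVP this step's barrier is 13.2 kcal/mol, at B3LYP-D3(BJ)/def2-TZVP 15.7 kcal/mol: a move by +2.5 kcal/mol. The class's own record, 112 steps computed alike: a median move of +3.2 kcal/mol, eight of ten from +2.5 kcal/mol to +3.6 kcal/mol: this step lies at the lower edge of that span. For a next step of this class computed alike: add the class's median to the barrier at B3LYP-D3(BJ)/def2-SVP and allow for 0.7 kcal/mol: in eight of ten or more of these steps the sum lay that near the barrier at B3LYP-D3(BJ)/def2-TZVP. This step's own sum, 16.4 kcal/mol, misses its barrier at B3LYP-D3(BJ)/def2-TZVP by 0.7 kcal/mol: within the allowance; without the median added the miss is 2.5 kcal/mol; this step is itself among the 112 steps counted.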